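`C[N+:2](C)([O-:9])[CH2:3][CH2:4]CC#N`

One bond to make, H4-O9, and two to break, H4-C4 and C3-N2, are what the drawing `C[N+:2](C)([O-:9])[CH2:3][CH2:4]CC#N>>C[N:2](C)[OH:9].N#CC[CH:4]=[CH2:3]` demands. As drawn, from left to right, this step is a Cope elimination. On the left stands a single molecule, `C[N+:2](C)([O-:9])[CH2:3][CH2:4]CC#N`, an amine oxide. N2 bears the formal positive charge and O9, bonded to it, the formal negative charge; two methyl groups are also attached to N2, and its remaining bond runs to the methylene carbon C3. C3 is bonded to C4, which carries H4, a second hydrogen and a cyanomethyl group. On the right stand two molecules. One is `C[N:2](C)[OH:9]`, a hydroxylamine in which N2 is uncharged and bears two methyl groups, and O9 carries the former H4. The other is `[CH2:3]=[CH:4]CC#N`, a nitrile with a terminal alkene: C3 is its methylene end, and C4-C3 rises to a double bond. The geometries come from B3LYP-D3(BJ)/def2-SVP and stay the same at both levels; electronic energies in the gas phase are used throughout; by reaction energy is meant the difference between the separate, relaxed molecules of the two sides. This step's reaction energy is 2.4 kcal/mol at B3LYP/def2-SVP and 8.7 kcal/mol at B3LYP-D3(BJ)/def2-SVP, a shift of +6.3 kcal/mol. Within the class, over 61 counted steps, the median shift is +8.2 kcal/mol and eight of ten fall between +6.5 kcal/mol and +10.3 kcal/mol; this step, one of those counted, lies under that span. As to a further step of the class, the class's rule gives its reaction energy at B3LYP-D3(BJ)/def2-SVP as the one at B3LYP/def2-SVP plus 8.2 kcal/mol, allowing 2.1 kcal/mol (how far the span above reaches from its median); it is the shift's spread that the margin measures: how near either level comes to the true value is another matter. This step by the rule: 2.4 kcal/mol plus 8.2 kcal/mol comes to 10.6 kcal/mol, where B3LYP-D3(BJ)/def2-SVP gives 8.7 kcal/mol; the difference, 1.9 kcal/mol, is inside the margin; a step beyond the span's end nearer the median can still lie inside the margin, which is the span's longer side.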